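`C[C:9]#[C:2]C.Cl[B:7](Cl)[Cl:1]`

A methyl group sits on C9 and another on C2, the two carbons of the triple bond in `C[C:9]#[C:2]C.Cl[B:7](Cl)[Cl:1]>>C/[C:9](=[C:2](\C)[Cl:1])[B:7](Cl)Cl`, and Cl1 is one of three chlorines on boron B7.

As drawn, from left to right, this step is a haloboration of an alkyne, boron and the halogen adding to one side over four centres.

Which molecules stand on the two sides? On the left there are two, an alkyne with identical ends and boron trichloride. On the right there is one, an alkene with a dichloroboryl group on one carbon and a chlorine on the other.

Which bonds are new, and which are gone? Two bonds form, C9-B7 and C2-Cl1. One breaks, B7-Cl1. C9-C2 is a triple bond on the left and a double bond on the right.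

How do the groups stand across that double bond? The drawing puts the two methyl groups cis to each other on one side of C9-C2, and B7 and Cl1 cis to each other on the other side.

Both reaction energies are taken between the separate, relaxed molecules of the two sides, the reactant side's energy being taken off the product side's; throughout this class two molecules become one; energies, geometries and harmonic frequencies alike come from B3LYP-D3(BJ)/def2-SVP, gas phase. The correction of this step is +2.4 kcal/mol: its reaction energy is -15.4 kcal/mol in electronic energy and -13.0 kcal/mol with zero-point energy.

Every vibration keeps some energy even at absolute zero, its zero-point energy; where two molecules join, part of their translation and rotation turns into new vibrations, which add to the product side's zero-point energy. Whatever the class, over 22,029 computed steps in which two molecules become one, the largest with 28 non-hydrogen atoms, +4.5 kcal/mol is the median correction, and from +3.4 kcal/mol to +5.6 kcal/mol lie four in five; without a class to go by, the estimate is the electronic reaction energy plus 4.5 kcal/mol, give or take 1.1 kcal/mol. That count is mostly of cycloadditions, though, and a whole class of any kind can lie outside its margin.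

Narrowed to this class (62 counted steps) the median correction is +2.7 kcal/mol and four in five fall between +2.4 kcal/mol and +3.1 kcal/mol; this step's own correction lies at the lower end of that range. With the class known, add 2.7 kcal/mol to a further step's electronic reaction energy to get the one with zero-point energy, with a margin of 0.4 kcal/mol (how far that range reaches from its median); both margins are on the correction between the two kinds of energy, neither on the level's own error.

For this step the count of molecules alone leads to -10.9 kcal/mol, the calculation to -13.0 kcal/mol: a gap of 2.1 kcal/mol, outside the count's margin of 1.1 kcal/mol. The class's rule, worked likewise: -15.4 kcal/mol plus 2.7 kcal/mol gives -12.7 kcal/mol, 0.3 kcal/mol from the computed -13.0 kcal/mol, inside the class's margin of 0.4 kcal/mol; here the class's rule comes nearer.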